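Let us put the drawing on the board: `Fc1cccc([N:5]=[N+:2]=[N-:4])c1.N#C[C:9](C#N)=[CH2:3]>>N#C[C:9]1(C#N)[N:4]=[N:2][N:5](c2cccc(F)c2)[CH2:3]1`. Look first at what sits on the reacting atoms. N5 carries the aryl ring with its meta fluorine. C9 carries two cyano groups, and C3 is a methylene end with two hydrogens on it. N2 stands in the middle of the three nitrogens, between N5 and the terminal N4. Partner A is `[N-:4]=[N+:2]=[N:5]c1cccc(F)c1`, which bears N2, N4 and N5, and partner B is `[CH2:3]=[C:9](C#N)C#N`, which bears C3 and C9.

As drawn, from left to right, this step is a 1,3-dipolar cycloaddition of an azide to an alkene.

Two bonds form, N5-C3 and N4-C9. C3-C9 drops to a single bond, and so does N2-N5. The product, `N#CC1(C#N)CN(c2cccc(F)c2)N=N1`, holds a five-membered ring.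

Let us now retell what a blind forecaster reasoned from these structures. The forecaster mistook the terminal nitrogen N4 for the nucleophilic end of the dipole, which in an azide is the substituted nitrogen, here N5. On that premise, it judged that the two cyano groups made C9 the wrong partner for N4. From the same mistaken premise, the forecaster concluded that the drawn pairing was the mismatched one, and it expected a barrier raised by that supposed mismatch. The forecaster thought that C3 had the largest orbital coefficient on the alkene. It expected N5-C3 to be further along than N4-C9 at the transition state. N4-C9 should stay distinctly longer there, hampered by the two cyano groups on C9.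

Now we go to the saddle point itself. The calculation locates it with a single imaginary frequency of 450i cm-1, and the path has a single stage. The optimised structure has 1.92 Å for N5-C3 and 2.38 Å for N4-C9 at the transition state. The forecast of 2.05 Å for N5-C3 was 0.13 Å too long, which counts as a hit. The forecast of 2.45 Å for N4-C9 was 0.07 Å too long, which counts as a hit.

Next we ask how far each bond has come. Here by bond order is meant the Wiberg bond order in the IAO basis, by charge the IAO charge, at B3LYP-D3(BJ)/def2-SVP. N5-C3 has made 48% of its change in bond order at the transition state, and N4-C9 has made 26% of its change in bond order. The imaginary mode gives a second view: of the stretching of the two forming bonds in the imaginary mode, N5-C3 makes up 68%. The blind forecast that N5-C3 would be further along than N4-C9 at the transition state has the numbers leaning in its favour: they put N5-C3 ahead, though not by enough on every measure for a firm call. Taking the pair as a whole, the two forming bonds have made 37% of their change in bond order on average at the transition state, and the saddle point is early.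

Now we turn to energies, and we fix the convention on the board: unless something else is named, barriers are counted from the separated molecules and given in electronic energy, in the gas phase, at ωB97M-V/def2-TZVP//B3LYP-D3(BJ)/def2-SVP. Which partner gives electrons? The gap from the HOMO of partner B to the LUMO of partner A at B3LYP-D3(BJ)/def2-SVP, 7.3 eV, is larger than the gap from the HOMO of partner A to the LUMO of partner B at B3LYP-D3(BJ)/def2-SVP, 3.6 eV. On partner A we follow one nitrogen along the path, with N5 with a charge of -0.26 e at the reactant end of the path and N5 with a charge of -0.13 e at the transition state. On partner B we follow the carbon with the cyano groups, with C9 with a charge of -0.06 e at the reactant end of the path and C9 with a charge of -0.12 e at the transition state.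

How high is the climb to the saddle point? The computed answer is a 15.9 kcal/mol barrier in electronic energy above the separated molecules at ωB97M-V/def2-TZVP//B3LYP-D3(BJ)/def2-SVP in the gas phase. The blind forecast of 17.0 kcal/mol for the barrier in electronic energy above the separated molecules at ωB97M-V/def2-TZVP//B3LYP-D3(BJ)/def2-SVP in the gas phase was 1.1 kcal/mol too high, which counts as a hit.

Where does the step end? With the ring closed, we arrive at a reaction energy of -20.4 kcal/mol in electronic energy between the separate, relaxed molecules of the two sides at ωB97M-V/def2-TZVP//B3LYP-D3(BJ)/def2-SVP in the gas phase.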